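For the step `CC(C)CC1([S@H+:5][SiH2-:6])CC1>>CC(C)CC1([S:5][SiH3:6])CC1`, how high is the barrier at each of four levels of theory, and what is the reaction energy at each?

Si6-H5 has to form and S5-H5 has to break. H5 starts on S5, which carries the positive formal charge and is bonded to Si6 and to a carbon of the three-membered ring. Si6 carries the negative formal charge and two hydrogens. The same ring carbon also bears the isobutyl group, and the ring and this group stay as drawn on both sides. In the product both formal charges are gone, S5 is neutral with two bonds, and Si6 has three hydrogens, the former H5 among them. The step drawn here, read from left to right, is a shift of a hydrogen from sulfur to silicon in the Lewis adduct of a silylene with a single thiol molecule, the second half of the insertion into the S-H bond, computed in the gas phase.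

The saddle point and the minima on both sides were optimised at B3LYP-D3(BJ)/def2-SVP, the geometry's own level. Three other levels are single points on those geometries: B3LYP-D3(BJ)/6-31G(d), ωB97X-D/def2-SVP and ωB97X-D/6-311+G(d,p). Two questions are open. How far does the barrier differ from level to level, and what reaction energy does each level give?

For the energies, unless something else is named, an energy here is an electronic energy at B3LYP-D3(BJ)/def2-SVP in the gas phase and a barrier is counted from the reactant at its lowest located minimum. Begin with a new basis set on the functional of the geometry's own level. In electronic energy in the gas phase, the change from B3LYP-D3(BJ)/def2-SVP to B3LYP-D3(BJ)/6-31G(d)//B3LYP-D3(BJ)/def2-SVP raises the barrier, counted from the reactant at its lowest located minimum, by 2.2 kcal/mol. Next comes a new functional on the basis set of the geometry's own level. In electronic energy in the gas phase, the change from B3LYP-D3(BJ)/def2-SVP to ωB97X-D/def2-SVP//B3LYP-D3(BJ)/def2-SVP raises the barrier, counted from the reactant at its lowest located minimum, by 2.1 kcal/mol. Then come both at once, a new functional and a new basis set. In electronic energy in the gas phase, the change from B3LYP-D3(BJ)/def2-SVP to ωB97X-D/6-311+G(d,p)//B3LYP-D3(BJ)/def2-SVP raises the barrier, counted from the reactant at its lowest located minimum, by 2.6 kcal/mol.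

Now the barriers themselves, beginning from the level of the geometry. The step has a barrier of 15.3 kcal/mol above the reactant at its lowest located minimum, in electronic energy at B3LYP-D3(BJ)/def2-SVP in the gas phase. With the new basis set, on the same geometries, the step has a barrier of 17.5 kcal/mol above the reactant at its lowest located minimum, in electronic energy at B3LYP-D3(BJ)/6-31G(d)//B3LYP-D3(BJ)/def2-SVP in the gas phase. With the new functional on the same basis set, the step has a barrier of 17.4 kcal/mol above the reactant at its lowest located minimum, in electronic energy at ωB97X-D/def2-SVP//B3LYP-D3(BJ)/def2-SVP in the gas phase. With both changed, on the same geometries, the step has a barrier of 17.9 kcal/mol above the reactant at its lowest located minimum, in electronic energy at ωB97X-D/6-311+G(d,p)//B3LYP-D3(BJ)/def2-SVP in the gas phase.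

The remaining question concerns the two ends of the path, taken in the same order of levels. The geometry's own level gives a -43.6 kcal/mol reaction energy between the reactant and the product, each at its lowest located minimum, in electronic energy at B3LYP-D3(BJ)/def2-SVP in the gas phase. With the new basis set, on the same geometries, the step has a -44.6 kcal/mol reaction energy between the reactant and the product, each at its lowest located minimum, in electronic energy at B3LYP-D3(BJ)/6-31G(d)//B3LYP-D3(BJ)/def2-SVP in the gas phase. The new functional on the same basis set gives a -46.1 kcal/mol reaction energy between the reactant and the product, each at its lowest located minimum, in electronic energy at ωB97X-D/def2-SVP//B3LYP-D3(BJ)/def2-SVP in the gas phase. With both changed, the step has a -45.7 kcal/mol reaction energy between the reactant and the product, each at its lowest located minimum, in electronic energy at ωB97X-D/6-311+G(d,p)//B3LYP-D3(BJ)/def2-SVP in the gas phase.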